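Let me look at the drawing. The diene is `CC(=O)O[C:3]([CH:8]=[CH2:1])=[CH2:9]`. I see the ester group on C3, joined through its oxygen. C3 stands between C9, a methylene end, and C8. C8 carries C1, the other methylene end. C9 is the end next to the carbon with the ester group, and C1 is the end one carbon further on. The partner is `FC(F)[CH:4]=[O:2]`. Its C4 bears the difluoromethyl group, and C4 is double-bonded to O2.

Now the fork. Two bonds must form, one at each end of the diene, and the new ring holds six atoms. On one side C9-C4 and C1-O2 form. That is the meta orientation: `CC(=O)O[C:3]([CH:8]=[CH2:1])=[CH2:9].FC(F)[CH:4]=[O:2]>>CC(=O)O[C:3]1=[CH:8][CH2:1][O:2][C@@H:4](C(F)F)[CH2:9]1`. On the other side C1-C4 and C9-O2 form. That is the para orientation: `CC(=O)O[C:3]([CH:8]=[CH2:1])=[CH2:9].FC(F)[CH:4]=[O:2]>>CC(=O)O[C:3]1=[CH:8][CH2:1][C@H:4](C(F)F)[O:2][CH2:9]1`. Either way C3-C8 rises to a double bond. C8-C1 and C9-C3 drop to single bonds, and C4-O2 drops to a single bond. Each orientation comes in two shapes, endo and exo, named by the difluoromethyl group. I have four paths from one pair of molecules: endo meta, exo meta, endo para and exo para.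

What would one expect from the structures alone? The forecaster reasoned that the difluoromethyl group would make C4 a strongly electrophilic carbon and leave O2 as the nucleophilic end. The forecaster mistakenly thought that the ester group would raise electron density most at C1, whereas a donor oxygen on C3 raises it most at C9. From that mistaken premise it argued that polarity would match with C4 on C1 and O2 on C9. It reasoned that the meta pattern would force C4 onto C9 beside C3. It expected that the difluoromethyl group would collide with the ester group there. The forecaster expected that both para paths would lie below both meta paths. The forecaster thought that the fluorine dipoles could interact favourably with the diene in the endo approach. It expected that endo para would lie just below exo para. It reasoned that the endo meta approach would press the difluoromethyl group against the ester group. It expected that exo meta would lie below endo meta, and that endo meta would have the highest barrier of the four.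

Energies are given in electronic energy at ωB97M-V/def2-TZVP//B3LYP-D3(BJ)/def2-SVP in the gas phase and a barrier is counted from the separated molecules, unless something else is named. The blind forecast that the barriers would rise in the order the endo para path, the exo para path, the exo meta path and the endo meta path does not hold: in rising order of the barrier in electronic energy above the separated molecules at ωB97M-V/def2-TZVP//B3LYP-D3(BJ)/def2-SVP in the gas phase: the endo meta path, 16.0 kcal/mol; the exo meta path, 17.3 kcal/mol; the endo para path, 18.9 kcal/mol; the exo para path, 20.3 kcal/mol.

I go to the saddle points now. I want each new bond's length and its progress. By bond order is meant the Wiberg bond order in the IAO basis, at B3LYP-D3(BJ)/def2-SVP.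

I begin with the endo meta path. Its saddle point has 1.94 Å for C9-C4 and 2.22 Å for C1-O2 at the transition state of the endo meta path. C9-C4 has made 50% of its change in bond order, and C1-O2 has made 26% of its change in bond order. At the transition state of the endo meta path, C1-O2 is less advanced than C9-C4, and the transition state of the endo meta path is early.

Beside it I set the exo meta path. Its saddle point has 2.05 Å for C9-C4 and 2.09 Å for C1-O2 at the transition state of the exo meta path. C9-C4 has made 46% of its change in bond order, and C1-O2 has made 33% of its change in bond order. The transition state of the exo meta path is early.

Now the para orientation, with its other pair of new bonds. The endo para saddle point has 2.03 Å for C1-C4 and 2.07 Å for C9-O2 at the transition state of the endo para path. C1-C4 has made 46% of its change in bond order, and C9-O2 has made 34% of its change in bond order. The transition state of the endo para path is central.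

The exo para saddle point has 2.08 Å for C1-C4 and 2.08 Å for C9-O2 at the transition state of the exo para path. C1-C4 has made 44% of its change in bond order, and C9-O2 has made 33% of its change in bond order. The transition state of the exo para path is early.

Back to the meta pair. The endo meta path is favoured over the exo meta path, of the paths computed. The barrier in electronic energy above the separated molecules at ωB97M-V/def2-TZVP//B3LYP-D3(BJ)/def2-SVP in the gas phase of the exo meta path lies 1.3 kcal/mol above that of the endo meta path.

I set the two endo paths side by side as well. The barrier in electronic energy above the separated molecules at ωB97M-V/def2-TZVP//B3LYP-D3(BJ)/def2-SVP in the gas phase of the endo meta path lies 2.9 kcal/mol below that of the endo para path.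

And the products? In rising order of the reaction energy in electronic energy between the separate, relaxed molecules of the two sides at ωB97M-V/def2-TZVP//B3LYP-D3(BJ)/def2-SVP in the gas phase: the endo meta path, -35.8 kcal/mol, and the exo meta path, -35.8 kcal/mol, and the endo para path, -34.9 kcal/mol, and the exo para path, -34.9 kcal/mol, about the same.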